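`C[S@:6](=[O:7])[C@@:1](C)(Cc1c(F)c(F)c(F)c(F)c1F)[CH3:2]`

The question: by which bonds can `C[S@](=O)C(C)(C)Cc1c(F)c(F)c(F)c(F)c1F` lose its sulfur fragment along its two rival paths, how high is each barrier, and what sets the two transition states apart?

The answer starts at C1, a carbon with no hydrogen of its own. It carries S6, two methyl groups and a methylene group, and that methylene group stands directly on a pentafluorophenyl ring. S6 bears a methyl group and the oxygen O7. O7 is the atom that can take up a hydrogen, and the hydrogens within its reach sit on the carbons next to C1. These come in two kinds: those of a methyl group and those of the methylene group beside the ring.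

The methyl hydrogen path is drawn as `C[S@:6](=[O:7])[C@@:1](C)(Cc1c(F)c(F)c(F)c(F)c1F)[CH3:2]>>C[S:6][OH:7].C[C:1](Cc1c(F)c(F)c(F)c(F)c1F)=[CH2:2]`. O7 takes H2 from the methyl carbon C2. H2-O7 forms, H2-C2 breaks, C1-S6 breaks, S6-O7 drops to a single bond and C2-C1 rises to a double bond. The alkene `C=C(C)Cc1c(F)c(F)c(F)c(F)c1F` leaves with `CSO`.

The methylene hydrogen path is drawn as `C[S@:6](=[O:7])[C:1](C)(C)[CH2:9]c1c(F)c(F)c(F)c(F)c1F>>C[S:6][OH:7].C[C:1](C)=[CH:9]c1c(F)c(F)c(F)c(F)c1F`. Here O7 takes H9 from C9, the carbon that bears the ring. H9-O7 forms, H9-C9 breaks, C1-S6 breaks, S6-O7 drops to a single bond and C9-C1 rises to a double bond. The alkene `CC(C)=Cc1c(F)c(F)c(F)c(F)c1F` now has its double bond directly on the ring, and the sulfur fragment `CSO` is the one from the other path.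

The fork therefore lies in the hydrogen and the carbon that gives it up. Two things stay open: what does each transition state look like, and how high is each barrier?

Throughout, bond orders are Wiberg bond orders in the IAO basis and charges are IAO charges, at B3LYP-D3(BJ)/def2-SVP. Where does each saddle point stand between reactant and products? The transition state is central in both paths.

For the energies, energies are given in electronic energy at ωB97M-V/def2-TZVP//B3LYP-D3(BJ)/def2-SVP in the gas phase and a barrier is counted from the reactant at its lowest located minimum, unless something else is named. How high are the two barriers? The barrier in electronic energy above the reactant at its lowest located minimum at ωB97M-V/def2-TZVP//B3LYP-D3(BJ)/def2-SVP in the gas phase on the methyl hydrogen path, 35.4 kcal/mol, and that on the methylene hydrogen path, 34.6 kcal/mol, are about the same. Set side by side, the barrier in electronic energy above the reactant at its lowest located minimum at ωB97M-V/def2-TZVP//B3LYP-D3(BJ)/def2-SVP in the gas phase of the methylene hydrogen path and that of the methyl hydrogen path lie 0.8 kcal/mol apart, which counts as about the same. As the verdict on the two paths, the methylene hydrogen path and the methyl hydrogen path lie too close to name a winner.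

What distinguishes the two saddle points? Much of the comparison is short: the two paths are about the same in the mean share of their change in bond order that the three forming and breaking bonds have made, the charge on C1, the charge on O7 and the synchronicity, all at the transition state. The attention then turns to the atoms that differ, the carbon giving up its hydrogen and the hydrogen itself. For the methyl carbon and its hydrogen, the calculation has -0.44 e on C2 at the transition state of the methyl hydrogen path and 0.23 e on H2. The methylene carbon and its hydrogen show -0.30 e on C9 at the transition state of the methylene hydrogen path and 0.24 e on H9. S6 stands in both paths, and the charge on S6 at the transition state of the methylene hydrogen path, 0.63 e, is more positive than that at the transition state of the methyl hydrogen path, 0.59 e.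

How do the bonds at the moving hydrogen stand on the methyl hydrogen path? At the transition state of the methyl hydrogen path, H2-C2 and H2-O7 are about equally far along. On the methylene hydrogen path the question takes in all three bonds that form or break: at the transition state of the methylene hydrogen path, H9-O7, H9-C9 and C1-S6 are about equally far along.

The two paths end in different alkenes, with the double bond at C2 on one and at C9 on the other. How do their reaction energies stand? The reaction energy in electronic energy between the separate, relaxed molecules of the two sides at ωB97M-V/def2-TZVP//B3LYP-D3(BJ)/def2-SVP in the gas phase on the methylene hydrogen path, 16.8 kcal/mol, is lower than that on the methyl hydrogen path, 18.6 kcal/mol.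

The two barriers can be set side by side again: the barrier in electronic energy above the reactant at its lowest located minimum at B3LYP-D3(BJ)/def2-SVP in the gas phase on the methylene hydrogen path, 21.8 kcal/mol, is lower than that on the methyl hydrogen path, 23.1 kcal/mol.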